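I have the reaction in front of me: `[H]/[O+]=[C-:1]\[OH:3].O[C:6](=[O:2])[CH2:9][CH3:4]>>O[C:1](=[O:3])[CH2:9][C:6](O)([OH:2])[CH3:4]`. Three bonds have to form: C9-C1, C6-C4 and O2-H3. Two have to break: C9-C4 and O3-H3. C1-O3 gains double-bond character, and C6-O2 drops to a single bond, as does the bond from C1 to its other oxygen.

Now I take stock of the atoms. In `[CH3:4][CH2:9][C:6](=[O:2])O`, C9 is the methylene carbon. It carries C4, the methyl carbon, and it is joined to C6, the carboxyl carbon, which holds O2 as its doubly bonded oxygen. In `[H]/[O+]=[C-:1]\[OH:3]`, C1 carries the formal negative charge. O3 sits on C1 and carries H3. The other oxygen on C1 is doubly bonded to it and carries the formal positive charge.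

So three things move. C4 goes from C9 to C6. C1 goes onto C9. H3 goes from O3 to O2. I check this against the drawn product, `[CH3:4][C:6](O)([OH:2])[CH2:9][C:1](=[O:3])O`. C9 keeps C6 and trades C4 for C1. C1 keeps both its oxygens and is now a carboxyl carbon, with O3 doubly bonded. C6 keeps its hydroxyl oxygen and now holds C4, C9 and O2, and H3 stays on O2. That accounts for every atom. At the transition state the reacting atoms form a ring of seven atoms.

I am left with two questions. Where on the path does the transition state lie? Do the bonds change together or one after the other?

I fix my terms. Barriers are counted from the complex of the two partners; unless something else is named they are given in electronic energy, in the gas phase, at B3LYP-D3(BJ)/def2-SVP. By bond order is meant the Wiberg bond order in the IAO basis, by charge the IAO charge.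

I start close to the opening of the stretch in which the bonds change. The atoms to watch are C4, with its distances to C9 and C6, and H3, with its distances to O3 and O2. C1 goes with them, through its distance to C9. At 3% of the stretch of the path in which the bonds change the electronic energy at B3LYP-D3(BJ)/def2-SVP in the gas phase is 37.0 kcal/mol above the complex of the two partners, with C9-C1 at 2.57 Å (bond order 0.04), C6-C4 at 2.18 Å (0.07), O2-H3 at 1.56 Å (0.15), C9-C4 at 1.76 Å (0.86), O3-H3 at 1.00 Å (0.69).

Next, the saddle point. Where does it lie? The transition state comes at 38% of the stretch of the path in which the bonds change, and judged by how far the bond changes have come, the transition state is early. How high does it stand? The climb comes out as a barrier of 69.4 kcal/mol in electronic energy above the complex of the two partners at B3LYP-D3(BJ)/def2-SVP in the gas phase. Beside it stands a barrier of 72.9 kcal/mol in electronic energy above the complex of the two partners at ωB97M-V/def2-TZVP//B3LYP-D3(BJ)/def2-SVP in the gas phase. I read the five changing bonds again at the top, with C4 and H3 each caught between two partners. At 38% of the stretch of the path in which the bonds change the electronic energy at B3LYP-D3(BJ)/def2-SVP in the gas phase is 69.4 kcal/mol above the complex of the two partners, with C9-C1 at 2.22 Å (bond order 0.36), C6-C4 at 2.02 Å (0.38), O2-H3 at 1.37 Å (0.30), C9-C4 at 2.15 Å (0.36), O3-H3 at 1.10 Å (0.54). The point at 38% of that stretch is not the path's end: its energy stands 106.7 kcal/mol above the minimum at the product end of the path. The calculation finds a reaction energy in electronic energy between the minima at the two ends of the path at B3LYP-D3(BJ)/def2-SVP in the gas phase that comes to -37.3 kcal/mol.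

The path runs in one stage. I begin with the carbon-carbon bond that breaks. C9-C4 is half changed at 30% of the stretch of the path in which the bonds change. I set the new bond at C1 beside it. C9-C1 is half changed at 45% of that stretch, and along the path C9-C1 lags behind C9-C4. Then the new bond at the methyl carbon. C6-C4 is half changed at 44% of the stretch of the path in which the bonds change. H3 is the next atom to ask about. Along the path C9-C4 changes before O2-H3, and along the path O3-H3 lags behind C9-C4. And the two bonds at H3, taken against each other? Along the path O2-H3 and O3-H3 change together.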